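`N[C:9]1=[CH:7]N[C:4](=O)[O:5]C1`

I start with the bonds. C4-C7 forms. C9-O5 forms. C4-O5 breaks. The reaction as a whole is `N[C:9]1=[CH:7]N[C:4](=O)[O:5]C1>>N[C:9]1([CH:7]2N[C:4]2=O)C[O:5]1`.

I read the reactant, `N[C:9]1=[CH:7]N[C:4](=O)[O:5]C1`. It is one six-membered ring. C4 is a carbonyl carbon, bonded to a ring nitrogen and to O5. O5 goes on to a methylene group, and that methylene is bonded to C9. C9 bears an amino group and is drawn with a double bond to C7. C7 is bonded to the ring nitrogen. That closes the ring.

Now the product, `N[C:9]1([CH:7]2N[C:4]2=O)C[O:5]1`. I see two three-membered rings. One holds C7, the nitrogen and C4, with the carbonyl oxygen still on C4. The other holds C9, the methylene carbon and O5. The two small rings are joined through C9-C7, which drops to a single bond. The amino group stays on C9.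

The reacting atoms are C4, C7, C9 and O5, and at the transition state they form a ring of four atoms.

My questions. Where do the atoms stand near the start of the stretch in which the bonds change? Where does the transition state lie? Do the three bonds change in one go or in sequence? How high is the barrier?

I fix the conventions once. On energies: unless something else is named, an energy here is an electronic energy at B3LYP-D3(BJ)/def2-SVP in the gas phase, and a barrier is counted from the minimum at the reactant end of the path. On bonding: bond orders are Wiberg bond orders in the IAO basis and charges are IAO charges.

I go to the reactant end and look at the distance from C4 to C7, at the gap between C9 and O5, and at the carbonyl carbon's link to O5. In the calculation, at 3% of the stretch of the path in which the bonds change the electronic energy at B3LYP-D3(BJ)/def2-SVP in the gas phase is 49.0 kcal/mol above the minimum at the reactant end of the path, with C4-C7 at 2.04 Å (bond order 0.11), C9-O5 at 2.33 Å (0.03), C4-O5 at 1.40 Å (0.95).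

Next I ask for the top of the path. The computed profile answers that the transition state lies at 47% of the stretch of the path in which the bonds change.

How do the changes line up against each other? I take the two bonds at C4. Along the path C4-O5 lags behind C4-C7. Then the two bonds at O5. Along the path C9-O5 lags behind C4-O5.

That leaves the product side. What I want to see there is the oxygen: how close is it to C9, and what remains of its link to C4? The path shows that at 75% of the stretch of the path in which the bonds change the electronic energy at B3LYP-D3(BJ)/def2-SVP in the gas phase is 85.7 kcal/mol above the minimum at the reactant end of the path, with C4-C7 at 1.47 Å (bond order 0.90), C9-O5 at 1.93 Å (0.47), C4-O5 at 2.28 Å (0.10).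

Now the height. The climb comes out as a 93.2 kcal/mol barrier in electronic energy above the minimum at the reactant end of the path at B3LYP-D3(BJ)/def2-SVP in the gas phase. On the same geometries, the second level yields a 90.9 kcal/mol barrier in electronic energy above the minimum at the reactant end of the path at ωB97M-V/def2-TZVP//B3LYP-D3(BJ)/def2-SVP in the gas phase.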